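Question: which bonds change in the step `CC(=O)OC[C:3]1=[C:9](C#N)[C@@H:1]2O[C@H:5]1[CH:7]=[CH:2]2>>CC(=O)OC[c:3]1[c:9](C#N)[cH:1]o[cH:5]1.[CH:2]#[CH:7]`, and what does the calculation give for this step and its class?

C3 carries an acetoxymethyl group and C9 a cyano group, and these two carbons stand next to the reacting atoms C1 and C5. The step drawn here, read from left to right, is a retro-Diels-Alder loss of an alkyne from a 7-oxanorbornadiene to a furan.

In the reactant, a bridging oxygen links C1 and C5, each of which bears one hydrogen. Two carbon bridges join this pair of atoms: one runs through C9 and C3, the other through C2 and C7. C2 and C7 each bear one hydrogen and share a double bond. The product side holds two molecules. The furan is a five-membered ring with one oxygen, and it carries the acetoxymethyl and cyano groups on adjacent ring carbons. Ethyne consists of C2, C7 and their two hydrogens. C1-C2 and C5-C7 break, and no pair of atoms unbonded in the reactant is bonded on the product side. C7-C2, a double bond in the reactant, is a triple bond in ethyne. With the furan drawn in localised form, C1-C9 rises to a double bond, C3-C5 rises to a double bond, and C9-C3 drops to a single bond.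

Reaction energies are differences between the separate, relaxed molecules of the two sides; the comparison is of electronic energies in the gas phase; only the level of the energy changes: the geometries are those of B3LYP-D3(BJ)/def2-SVP. The reaction energy of this step is 10.6 kcal/mol at B3LYP/def2-SVP, 17.7 kcal/mol at B3LYP-D3(BJ)/def2-SVP; the shift is +7.1 kcal/mol. For this class (242 counted steps), shifts run from +5.5 kcal/mol to +10.2 kcal/mol in eight cases of ten, with a median of +7.0 kcal/mol; among those counted, this step lies inside that span. On a further step of the class, add 7.0 kcal/mol to its reaction energy at B3LYP/def2-SVP to estimate the one at B3LYP-D3(BJ)/def2-SVP, allowing 3.2 kcal/mol (how far the span above reaches from its median); it is the shift's spread that the margin measures: how near either level comes to the true value is another matter. This step by the rule: 10.6 kcal/mol plus 7.0 kcal/mol comes to 17.6 kcal/mol, where B3LYP-D3(BJ)/def2-SVP gives 17.7 kcal/mol, 0.1 kcal/mol away, inside the margin.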